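Let us look at a drawing together, and do nothing to it for the moment. The molecule is `C=C(O)[C@H](C)C(N)=O`, and with labels on the atoms that will matter it reads `C=[C:7]([OH:5])[C@H:4](C)[C:1](N)=[O:3]`. Find C7 to begin with: it carries a double bond to a terminal methylene group, a hydroxyl group whose oxygen is O5, and a single bond to C4. C4 is the stereocentre; it holds a methyl group, one hydrogen and the amide carbon C1. C1 in turn bears an amino group and the carbonyl oxygen O3. Everything here is acyclic.

The labels are carried from one step into the next, so that an atom has one label throughout. Where a molecule has several like atoms, which of them gets the label is our convention, no finding. From the first structure to the last, by the labels: C1-O5, C7-C1 and C4-O3 are there at the end and were not at the start; C4-C1 and C7-O5 were there at the start and are not at the end.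

That is the balance over both steps. What does each step do on its own? What molecules stand between them? And how high does each saddle point sit? Take the steps one by one.

Now let the bonds change. In step 1 C1-O5 forms and C4-C1 and C7-O5 break. Look at which atoms are involved. C1, O5, C7 and C4 are the four that take part, and at the saddle point the reacting atoms form a ring of four atoms. What does that give you? Two molecules, `C=C=CC` and `NC(=O)O`, or with labels `C=[C:7]=[CH:4]C` and `N[C:1](=[O:3])[OH:5]`. Read them off. In the hydrocarbon, C7 has given up its hydroxyl group and C4 its amide carbon, and C4-C7 rises to a double bond; C7 now sits between two double bonds, one to the methylene group and one to C4, which keeps its methyl group and its hydrogen. In the other molecule C1 keeps the amino group and the carbonyl oxygen O3 and has the hydroxyl oxygen O5 in place of C4: this is carbamic acid.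

How high is the saddle point between these two sides? You need the conventions in front of any energy. What is given here are electronic energies, without zero-point or thermal corrections, at B3LYP-D3/TZVP in the gas phase, and a barrier counts from the side before its step, each molecule optimised on its own. Energies: the RGD1 data set's own, at B3LYP-D3/TZVP; bond orders and charges: ours, at B3LYP-D3(BJ)/def2-SVP on its geometries; the set tied each saddle point to its reaction by a trained classifier and reports no path followed from any of them at a DFT level. With that said, the calculation finds a barrier of 83.5 kcal/mol for step 1, and the two molecules come out with a reaction energy of 29.9 kcal/mol for step 1.

How far has each bond come at that saddle point? By bond order is meant the Wiberg bond order in the IAO basis, by charge the IAO charge, at B3LYP-D3(BJ)/def2-SVP on the data set's geometries. The forming bond appears as C1-O5 with a bond order of 0.61 at the saddle point of step 1. The two breaking bonds show up as C4-C1 with a bond order of 0.47 and C7-O5 with a bond order of 0.33. The fourth side of the ring is C4-C7 with a bond order of 1.33. The geometry has lengths of 1.64 Å for C1-O5 and 1.91 Å for C4-C1 and 1.99 Å for C7-O5.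

On to the second step, with `N[C:1](=[O:3])[OH:5]` and `C=[C:7]=[CH:4]C` as its reactant side. In step 2 C7-C1 and C4-O3 form. By its label, C7 is the central carbon of the hydrocarbon and C4 its methyl-bearing neighbour; C1 and O3 are the carbonyl carbon and the carbonyl oxygen of carbamic acid. Again the reacting atoms at the saddle point form a ring of four atoms, this time C7, C1, O3 and C4. What closes? The product is a single molecule, `C=C1C(C)OC1(N)O`, with labels `C=[C:7]1[C:1](N)([OH:5])[O:3][CH:4]1C`. It contains a four-membered ring with one oxygen in it. Go round it: C7 is bonded to C1, C1 to O3, O3 to C4, and C4 to C7. C4-C7 drops to a single bond and C1-O3 drops to a single bond. The methylene group on C7 keeps its double bond and stands outside the ring, C4 keeps its methyl group, and C1 carries the amino group and the hydroxyl oxygen O5 besides its two ring bonds.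

What does this closure cost? It comes with a barrier of 55.1 kcal/mol for step 2 and a reaction energy of 4.4 kcal/mol for step 2. In the other direction, opening the ring, stands a reverse barrier of 50.6 kcal/mol for step 2. Which of the two new bonds has come further at the saddle point? You find C7-C1 with a bond order of 0.36 at the saddle point of step 2 and C4-O3 with a bond order of 0.33. The other two ring bonds show up as C4-C7 with a bond order of 1.28 and C1-O3 with a bond order of 1.19. The geometry has lengths of 2.03 Å for C7-C1 and 1.97 Å for C4-O3.

The last structure is reached; now the energies of the whole road. No number here says that a molecule would take this road. Each step stands in the data set as an entry of its own, and we have laid them end to end: one entry's product side is the next entry's reactant side, and its energies in the two entries agree within 0.05 kcal/mol. Laid end to end, the steps give the saddle point of step 1 lying 83.5 kcal/mol above the starting molecule, then the products of step 1 lying 29.9 kcal/mol above the starting molecule.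

One group of statements concerns the steps weighed against each other, the way back from the two molecules in the middle, and the closing structure. The largest barrier is step 1's, 83.5 kcal/mol; the largest rise, 85.0 kcal/mol, runs from the starting molecule to step 2's saddle point: judged by electronic energy, no step of this chain is called the slowest. Next, from the products of step 1 the way back is lower than the way on: 53.6 kcal/mol back over step 1's saddle point, 55.1 kcal/mol on over step 2's. And the end of this chain lies 34.3 kcal/mol above the starting molecule.

The other group concerns the top of this road and how its height is made up. The saddle point of step 2 lies 85.0 kcal/mol above the starting molecule: the products of step 1 lie 29.9 kcal/mol above the starting molecule, and step 2's barrier of 55.1 kcal/mol comes on top of that. The saddle point of step 2, 85.0 kcal/mol above the starting molecule, is the highest point of this chain. Measured as a rise, the largest rise from a point of this chain to a later saddle point is 85.0 kcal/mol, from the starting molecule to the saddle point of step 2.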